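`C[C:6](C#N)=[N+:5]=[N-:9].CC(C)N(C)[C:1]#[N:8]`

Let's look at the ring of five atoms at the saddle point, C6, N5, N9, N8 and C1, which we read off the reaction as drawn: `C[C:6](C#N)=[N+:5]=[N-:9].CC(C)N(C)[C:1]#[N:8]>>CC(C)N(C)[C:1]1=[N:8][N:9]=[N:5][C@@:6]1(C)C#N`

As drawn, from left to right, this step is a 1,3-dipolar cycloaddition of a diazo compound to a cyano group.

On the board, C6 carries a methyl group and a cyano group, and that cyano group stays as drawn. C1 is the carbon of the other cyano group, and it sits on a nitrogen bearing a methyl and an isopropyl group. Two bonds form, C6-C1 and N9-N8. C6-N5 drops to a single bond, and C1-N8 goes from triple to double as drawn.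

The saddle point and the minima on both sides are optimised at B3LYP-D3(BJ)/def2-SVP, and each other level we use today is a single point on those structures. So we have two questions for the board. How high is the barrier at each level? How far does each number stand from the one at the level of the geometry?

We need one convention before any energy: unless something else is named, an energy here is an electronic energy at B3LYP-D3(BJ)/def2-SVP in the gas phase and a barrier is counted from the separated molecules.

Our reference for this saddle point is a 20.6 kcal/mol barrier at B3LYP-D3(BJ)/def2-SVP in the gas phase, in electronic energy, above the separated molecules. Keeping the same structures, our next single point yields a 23.6 kcal/mol barrier at B3LYP-D3(BJ)/def2-TZVP//B3LYP-D3(BJ)/def2-SVP in the gas phase, in electronic energy, above the separated molecules. We then write down a 22.3 kcal/mol barrier at M06-2X/6-31G(d)//B3LYP-D3(BJ)/def2-SVP in the gas phase, in electronic energy, above the separated molecules. Beside it goes a 26.7 kcal/mol barrier at M06-2X/def2-TZVP//B3LYP-D3(BJ)/def2-SVP in the gas phase, in electronic energy, above the separated molecules. The last entry on our board is a 24.1 kcal/mol barrier at ωB97X-D/def2-SVP//B3LYP-D3(BJ)/def2-SVP in the gas phase, in electronic energy, above the separated molecules.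

Now the two ends of the step, in the same order of levels. We begin with a reaction energy of -18.1 kcal/mol at B3LYP-D3(BJ)/def2-SVP in the gas phase, in electronic energy, between the separate, relaxed molecules of the two sides. Then comes a reaction energy of -13.6 kcal/mol at B3LYP-D3(BJ)/def2-TZVP//B3LYP-D3(BJ)/def2-SVP in the gas phase, in electronic energy, between the separate, relaxed molecules of the two sides. The next two entries are a reaction energy of -22.9 kcal/mol at M06-2X/6-31G(d)//B3LYP-D3(BJ)/def2-SVP in the gas phase, in electronic energy, between the separate, relaxed molecules of the two sides and a reaction energy of -16.7 kcal/mol at M06-2X/def2-TZVP//B3LYP-D3(BJ)/def2-SVP in the gas phase, in electronic energy, between the separate, relaxed molecules of the two sides. We close this column with a reaction energy of -23.7 kcal/mol at ωB97X-D/def2-SVP//B3LYP-D3(BJ)/def2-SVP in the gas phase, in electronic energy, between the separate, relaxed molecules of the two sides.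

Back to the saddle point, and to the distance of each barrier from our reference. Taking the single points in their order, from B3LYP-D3(BJ)/def2-SVP to B3LYP-D3(BJ)/def2-TZVP//B3LYP-D3(BJ)/def2-SVP the barrier, counted from the separated molecules, rises by 3.0 kcal/mol; both barriers are in electronic energy in the gas phase. For the next entry, from B3LYP-D3(BJ)/def2-SVP to M06-2X/6-31G(d)//B3LYP-D3(BJ)/def2-SVP the barrier, counted from the separated molecules, rises by 1.7 kcal/mol; both barriers are in electronic energy in the gas phase. Moving along the board, from B3LYP-D3(BJ)/def2-SVP to M06-2X/def2-TZVP//B3LYP-D3(BJ)/def2-SVP the barrier, counted from the separated molecules, rises by 6.1 kcal/mol; both barriers are in electronic energy in the gas phase. And for our final entry, from B3LYP-D3(BJ)/def2-SVP to ωB97X-D/def2-SVP//B3LYP-D3(BJ)/def2-SVP the barrier, counted from the separated molecules, rises by 3.5 kcal/mol; both barriers are in electronic energy in the gas phase.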